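The question: for the step `Fc1cccc([C:4]#[N+:8][O-:9])c1.FC(F)(F)[C:5]#[CH:7]>>Fc1cccc(-[c:4]2[n:8][o:9][cH:7][c:5]2C(F)(F)F)c1`, what does each change of level of theory do to the barrier and to the reaction energy?

The ring in which the bonds change, at the saddle point, has five atoms: C4, N8 and O9 of `Fc1cccc([C:4]#[N+:8][O-:9])c1`, with C5 and C7 of `FC(F)(F)[C:5]#[CH:7]`. C4 carries the fluorinated benzene ring, C5 carries the trifluoromethyl group, and C7 carries a hydrogen. C4-C5 forms, and O9-C7 closes the ring. The product `Fc1cccc(-[c:4]2[n:8][o:9][cH:7][c:5]2C(F)(F)F)c1` has the trifluoromethyl group on C5, next to C4. The step drawn here, read from left to right, is a 1,3-dipolar cycloaddition of a nitrile oxide to an alkyne.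

The saddle point and the minima on both sides were optimised at B3LYP-D3(BJ)/def2-SVP; every other level in this answer is a single point on those structures. What does each single point do to the barrier? How high does the barrier stand at each level? What reaction energy goes with each?

As a convention, unless something else is named, an energy here is an electronic energy at B3LYP-D3(BJ)/def2-SVP in the gas phase and a barrier is counted from the separated molecules.

Start with the single point whose name opens like that of the geometry's own level. Here, going from B3LYP-D3(BJ)/def2-SVP to B3LYP/6-31G(d)//B3LYP-D3(BJ)/def2-SVP, in electronic energy in the gas phase, raises the barrier, counted from the separated molecules, by 5.2 kcal/mol. A different functional on a different basis set comes next. In that case, going from B3LYP-D3(BJ)/def2-SVP to M06-2X/6-311+G(d,p)//B3LYP-D3(BJ)/def2-SVP, in electronic energy in the gas phase, raises the barrier, counted from the separated molecules, by 4.9 kcal/mol. Two of the single points share one functional and differ in basis set. With the first of them, going from B3LYP-D3(BJ)/def2-SVP to PBE0-D3(BJ)/def2-SVP//B3LYP-D3(BJ)/def2-SVP, in electronic energy in the gas phase, moves the barrier, counted from the separated molecules, by 0.3 kcal/mol: the two values count as about the same. With the second, going from B3LYP-D3(BJ)/def2-SVP to PBE0-D3(BJ)/def2-TZVP//B3LYP-D3(BJ)/def2-SVP, in electronic energy in the gas phase, raises the barrier, counted from the separated molecules, by 3.3 kcal/mol. The last single point has the basis set of the geometry's own level and another functional. There, going from B3LYP-D3(BJ)/def2-SVP to ωB97X-D/def2-SVP//B3LYP-D3(BJ)/def2-SVP, in electronic energy in the gas phase, raises the barrier, counted from the separated molecules, by 3.3 kcal/mol.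

Now the barriers themselves, in the same order of levels. In the calculation, keeping the structures of the saddle point and of the minima on both sides as B3LYP-D3(BJ)/def2-SVP gave them, the barrier in electronic energy above the separated molecules in the gas phase is 7.2 kcal/mol at B3LYP-D3(BJ)/def2-SVP, 12.4 kcal/mol at B3LYP/6-31G(d), 12.1 kcal/mol at M06-2X/6-311+G(d,p), 7.5 kcal/mol at PBE0-D3(BJ)/def2-SVP, 10.5 kcal/mol at PBE0-D3(BJ)/def2-TZVP and 10.5 kcal/mol at ωB97X-D/def2-SVP.

What separates the two sides of the step at each level? The geometry's own level comes first, with a reaction energy that comes to -85.9 kcal/mol in electronic energy between the separate, relaxed molecules of the two sides at B3LYP-D3(BJ)/def2-SVP in the gas phase. The single point that opened the shifts has a reaction energy that comes to -82.9 kcal/mol in electronic energy between the separate, relaxed molecules of the two sides at B3LYP/6-31G(d)//B3LYP-D3(BJ)/def2-SVP in the gas phase. Next stands a reaction energy that comes to -86.1 kcal/mol in electronic energy between the separate, relaxed molecules of the two sides at M06-2X/6-311+G(d,p)//B3LYP-D3(BJ)/def2-SVP in the gas phase. The pair sharing one functional opens with a reaction energy that comes to -93.6 kcal/mol in electronic energy between the separate, relaxed molecules of the two sides at PBE0-D3(BJ)/def2-SVP//B3LYP-D3(BJ)/def2-SVP in the gas phase. Its second member has a reaction energy that comes to -88.2 kcal/mol in electronic energy between the separate, relaxed molecules of the two sides at PBE0-D3(BJ)/def2-TZVP//B3LYP-D3(BJ)/def2-SVP in the gas phase. The closing single point has a reaction energy that comes to -92.3 kcal/mol in electronic energy between the separate, relaxed molecules of the two sides at ωB97X-D/def2-SVP//B3LYP-D3(BJ)/def2-SVP in the gas phase.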